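What exactly is "the barrier" of this addition, when one saddle point can be quoted as several different numbers?

Read the groups off the structures as drawn: `[CH2:2]=[O+:6][O-:7].CCO[C:1](C)=[CH2:4]>>CCO[C@@:1]1(C)[CH2:2][O:6][O:7][CH2:4]1`. The alkene carbon C1 carries an ethoxy group and a methyl group, and its partner C4 is a bare methylene end. In the other molecule the methylene carbon C2 is double-bonded to the central, positively charged oxygen O6, which is joined to the negatively charged terminal oxygen O7. As drawn, from left to right, this step is a 1,3-dipolar cycloaddition of a carbonyl oxide to an alkene. The new bonds are C2-C1 and O7-C4, while C2-O6 and C1-C4 each drop to a single bond. The product is a five-membered ring of three carbons and two oxygens.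

From these structures the forecaster reasoned that the carbonyl oxide was a highly reactive partner with a small energy gap to the alkene. The barrier should therefore be low. The ethoxy group would raise the donor orbital of the alkene, while the substitution at C1 would add a penalty. The forecaster expected a strongly negative reaction energy. Two pi bonds would be traded for two strong single bonds.

Now to the energies: energies are given in electronic energy at ωB97M-V/def2-TZVP//B3LYP-D3(BJ)/def2-SVP in the gas phase, unless something else is named, and a barrier is counted from the separated molecules. The path computed for this step runs through the endo saddle point. Endo and exo go by the alkene's methyl group here, and not by its ether group. The bare electronic energy of the saddle point gives a 5.1 kcal/mol barrier in electronic energy above the separated molecules at ωB97M-V/def2-TZVP//B3LYP-D3(BJ)/def2-SVP in the gas phase. The blind forecast of 5.0 kcal/mol for the barrier in electronic energy above the separated molecules at ωB97M-V/def2-TZVP//B3LYP-D3(BJ)/def2-SVP in the gas phase was 0.1 kcal/mol too low, which counts as a hit.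

The next rung of the ladder is a 6.9 kcal/mol barrier in electronic energy with zero-point energy above the separated molecules at ωB97M-V/def2-TZVP//B3LYP-D3(BJ)/def2-SVP in the gas phase. After that stands a 6.1 kcal/mol barrier in enthalpy above the separated molecules at ωB97M-V/def2-TZVP//B3LYP-D3(BJ)/def2-SVP in the gas phase. The free energies open with a 19.0 kcal/mol barrier in free energy (harmonic, 1 atm) above the separated molecules at ωB97M-V/def2-TZVP//B3LYP-D3(BJ)/def2-SVP in the gas phase. A different treatment of the soft vibrations gives a 19.5 kcal/mol barrier in free energy (low modes after Grimme, 1 atm) above the separated molecules at ωB97M-V/def2-TZVP//B3LYP-D3(BJ)/def2-SVP in the gas phase.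

The standard state of a free energy is the reference pressure or concentration at which every species is counted. Changing that reference, the calculation arrives at a 17.1 kcal/mol barrier in free energy (harmonic, 1 M) above the separated molecules at ωB97M-V/def2-TZVP//B3LYP-D3(BJ)/def2-SVP in the gas phase. Its counterpart is a 17.6 kcal/mol barrier in free energy (low modes after Grimme, 1 M) above the separated molecules at ωB97M-V/def2-TZVP//B3LYP-D3(BJ)/def2-SVP in the gas phase.

So far every number has shared one zero. What about the complex that the two partners form? That minimum is a starting point of its own, and it gives an 11.0 kcal/mol barrier in electronic energy above the complex of the two partners at ωB97M-V/def2-TZVP//B3LYP-D3(BJ)/def2-SVP in the gas phase. The same start also yields a 13.2 kcal/mol barrier in free energy (harmonic, 1 M) above the complex of the two partners at ωB97M-V/def2-TZVP//B3LYP-D3(BJ)/def2-SVP in the gas phase. Counted from the complex of the two partners the barrier in electronic energy at B3LYP-D3(BJ)/def2-SVP in the gas phase is 8.6 kcal/mol higher than counted from the separated molecules. One caution: in a basis of this size each partner borrows the other's basis functions once the two are close, which lowers the complex and the transition state by a few kcal/mol against the separated molecules (basis-set superposition).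

Where does the step lead? The calculation arrives at a reaction energy of -63.2 kcal/mol in electronic energy between the separate, relaxed molecules of the two sides at ωB97M-V/def2-TZVP//B3LYP-D3(BJ)/def2-SVP in the gas phase. The blind forecast of -60.0 kcal/mol for the reaction energy in electronic energy between the separate, relaxed molecules of the two sides at ωB97M-V/def2-TZVP//B3LYP-D3(BJ)/def2-SVP in the gas phase was 3.2 kcal/mol too high. The path itself shows a reaction energy of -57.3 kcal/mol in electronic energy between the minima at the two ends of the path at ωB97M-V/def2-TZVP//B3LYP-D3(BJ)/def2-SVP in the gas phase. Beside it stands a reaction energy of -50.9 kcal/mol in electronic energy between the minima at the two ends of the path at B3LYP-D3(BJ)/def2-SVP in the gas phase.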